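Notes to self, groups first, read off the drawing: `C[N+:1](=[CH2:8])[N-:6]C(=O)c1ccccc1.[CH:2]#[CH:7]>>C[N:1]1[CH2:8][CH:2]=[CH:7][N:6]1C(=O)c1ccccc1`. On the left, N1 carries a methyl group and the formal plus charge, and it has a double bond to C8, a methylene end with two hydrogens. Its neighbour N6 carries the formal minus charge and a benzoyl group, with the carbonyl carbon bonded directly to N6 and a phenyl ring on that carbonyl carbon. The partner is plain acetylene, `[CH:2]#[CH:7]`: C2 and C7 share a triple bond, and each carries one hydrogen and nothing else. The step drawn here, read from left to right, is a 1,3-dipolar cycloaddition of an azomethine imine to an alkyne.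

The right side is one neutral molecule, `C[N:1]1[CH2:8][CH:2]=[CH:7][N:6]1C(=O)c1ccccc1`, with no formal charges. It contains a five-membered ring made of two nitrogens and three carbons. New on the product side are C8-C2 and N6-C7. C8-N1 drops to a single bond, and C2-C7 drops to a double bond. No drawn connection is gone outright. N6 now has three bonds, to N1, to C7 and to the carbonyl carbon of the benzoyl group.

Electronic energies in the gas phase are used throughout; the geometries come from B3LYP-D3(BJ)/def2-SVP and stay the same at both levels; each reaction energy is taken between the separate, relaxed molecules of the two sides. This step's reaction energy is -56.3 kcal/mol at B3LYP/def2-SVP and -63.0 kcal/mol at B3LYP-D3(BJ)/def2-SVP: a shift of -6.7 kcal/mol. For this class (137 counted steps), the shift has its median at -7.9 kcal/mol; -9.4 kcal/mol to -6.8 kcal/mol holds eight of ten; this step is among those counted and lies over that span. For a further step of this class, the class's rule gives that step's reaction energy at B3LYP-D3(BJ)/def2-SVP as the one at B3LYP/def2-SVP less 7.9 kcal/mol, allowing 1.5 kcal/mol, as far as that span reaches from the median; such a margin covers the move from one level to the other and says nothing of the error left at the second. Applied to this step, the rule turns -56.3 kcal/mol into -64.2 kcal/mol (less 7.9 kcal/mol); the calculation at B3LYP-D3(BJ)/def2-SVP has -63.0 kcal/mol; the difference, 1.2 kcal/mol, is inside the margin; since the margin is the span's longer side, a step beyond the end nearer the median can still lie inside it.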